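Notes to self on `C/[N:5]=[N:9]\[CH2:2][C:3]#N>>C[N:5]([C:3]#N)[N:9]=[CH2:2]`. What sits where, read straight off the drawing: N5 carries a methyl group and is double-bonded to N9. N9 is bonded to the methylene carbon C2, and C2 bears the cyano group, whose carbon is C3. In the product `[CH2:2]=[N:9][N:5](C)[C:3]#N` the cyano group sits on N5, next to the methyl group, and C2 is a terminal methylene doubly bonded to N9.

Bookkeeping, then. N5-C3 forms. C2-C3 breaks. C2-N9 rises to a double bond, and N9-N5 drops to a single bond. The four reacting atoms C3, C2, N9 and N5 make a ring of four atoms at the saddle point, and the product side is one molecule.

Before looking at any number, the blind forecast. The forecaster reasoned that the cyano carbon could keep partial bonding to both C2 and N5 at once, and it thought that this would help the group migrate. The forecaster pictured a four-membered ring with two weak partial bonds, and it expected such an arrangement to be costly. It also expected only limited help from the energy difference between the two sides, so the barrier should be accordingly large. For the geometry, the forecaster expected C2-C3 to be stretched clearly beyond a normal single bond. It expected N5-C3 to be somewhat shorter than that, since a carbon-nitrogen bond was thought to be intrinsically shorter than a carbon-carbon bond. Comparing each bond with its own reference, the forecaster judged that C2-C3 would have given up a slightly larger share of its order than N5-C3 would have won.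

Now the saddle point itself. The calculation gives lengths of 1.47 Å for N5-C3 and 1.87 Å for C2-C3 at the transition state. On the forming bond: the forecast of 1.95 Å for N5-C3 is 0.48 Å longer than the calculated value. On the breaking bond: the forecast of 2.15 Å for C2-C3 is 0.28 Å longer than the calculated value.

Lengths of two different kinds of bond are awkward to set side by side, which is where bond orders come in. A note on definitions: charges are IAO charges and bond orders are Wiberg bond orders in the IAO basis, at B3LYP-D3(BJ)/def2-SVP on the data set's geometries. The calculation gives a bond order of 0.90 for N5-C3 at the transition state and a bond order of 0.53 for C2-C3. The other two sides of the ring show a bond order of 1.24 for C2-N9 and a bond order of 1.52 for N9-N5. On how far each has come: N5-C3 stands at 74% of its change in bond order, and C2-C3 stands at 50% of its change in bond order. On the two changing bonds: the blind forecast that C2-C3 would be further along than N5-C3 at the transition state does not hold: at the transition state, N5-C3 is further along than C2-C3. Where does that place the saddle point between the two sides? By the calculation, on average the two forming and breaking bonds stand at 62% of their change in bond order at the transition state, and the transition state is late.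

How is charge spread over the migrating carbon and its two partners? The calculation finds C3 with a charge of 0.10 e at the transition state, C2 with a charge of -0.27 e and N5 with a charge of 0.08 e.

Only now the energies. Convention for these notes: barriers are counted from the reactant as the data set optimised it on its own; unless something else is named they are given in electronic energy, in the gas phase, at B3LYP-D3/TZVP. The saddle point and the energies, at B3LYP-D3/TZVP, come from the RGD1 data set, which assigned the saddle point to this reaction with a trained classifier and reports no path followed from it at a DFT level; ours, on the data set's geometries, are the bond orders and charges, at B3LYP-D3(BJ)/def2-SVP. How high is the climb? The calculation gives a barrier of 52.9 kcal/mol in electronic energy at B3LYP-D3/TZVP in the gas phase (above the reactant as the data set optimised it on its own). On the barrier: the blind forecast of 45.0 kcal/mol for the barrier in electronic energy at B3LYP-D3/TZVP in the gas phase (above the reactant as the data set optimised it on its own) lies 7.9 kcal/mol under the calculated value. For the two sides against each other, the calculation gives a -6.0 kcal/mol reaction energy in electronic energy at B3LYP-D3/TZVP in the gas phase (between the molecules of the two sides, each as the data set optimised it on its own). For the way back, the calculation gives a reverse barrier in electronic energy at B3LYP-D3/TZVP in the gas phase (above the product as the data set optimised it on its own) that comes to 59.0 kcal/mol.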